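Which bonds have to be made and broken in `N#CC1CCC[C:4](=[O+:8][O-:1])[CH2:2]CC1>>N#C[C@H]1CCC/[C:4]([O:8][OH:1])=[CH:2]\CC1`, and what stands at the reacting atoms on each side? H2-O1 forms and H2-C2 breaks: H2 passes from C2 to O1. As drawn, from left to right, this step is a 1,4-shift of a hydrogen from the syn alkyl group of a carbonyl oxide to its end oxygen. Hydrogen shifts across the eight-membered ring were not computed, so the 1,4-shift is not shown to be the fastest path of this carbonyl oxide. The reactant is an eight-membered carbocycle with a cyano group on one ring carbon and the carbonyl oxide on the ring carbon opposite, three ring carbons lying between them on each side. C4 is the carbonyl oxide carbon: it is double-bonded to O8, which carries the positive formal charge and is single-bonded to the end oxygen O1, which carries the negative one. C2 is a ring methylene bonded directly to C4, and H2 is one of its two hydrogens. The product is a cyclooctene bearing a hydroperoxy group. C2-C4 rises to a double bond and C4-O8 drops to a single bond. O8 and O1 make up the hydroperoxy group on C4, with the former H2 on O1, and both oxygens are drawn neutral. C2 bears one hydrogen on the product side. The new double bond is drawn with its two ring neighbours cis, and the carbon with the cyano group is drawn with a defined configuration, which the reactant leaves open. Reaction energies are differences between the reactant and the product, each at its lowest located minimum; both levels are run on one set of geometries, from B3LYP-D3(BJ)/def2-SVP; electronic energies in the gas phase are used throughout. From M06-2X/def2-TZVP to ωB97M-V/def2-TZVP this step's reaction energy goes from -22.2 kcal/mol to -20.6 kcal/mol; the shift is +1.6 kcal/mol. Within the class, over 63 counted steps, the same change of level shifts the reaction energy by +1.7 kcal/mol in the median, by +1.3 kcal/mol to +2.2 kcal/mol in eight of ten; not among those counted, this step lies inside that span. As to a further step of the class, its reaction energy at M06-2X/def2-TZVP plus 1.7 kcal/mol stands for the one at ωB97M-V/def2-TZVP, with a margin of 0.5 kcal/mol (how far that span reaches from its median); it is the shift's spread that the margin measures: how near either level comes to the true value is another matter. Applied to this step, the rule turns -22.2 kcal/mol into -20.5 kcal/mol (plus 1.7 kcal/mol); the value computed at ωB97M-V/def2-TZVP is -20.6 kcal/mol; the difference, 0.1 kcal/mol, is inside the margin; taken over unchanged, the value at M06-2X/def2-TZVP would lie 1.6 kcal/mol from the one at ωB97M-V/def2-TZVP.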